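Let me set the step down as drawn: `CS(=O)(=O)/[CH:9]=[CH:3]/[CH:5]=[CH2:7].O=C1OC(=O)[CH:8]=[CH:1]1>>CS(=O)(=O)[C@H:9]1[CH:3]=[CH:5][CH2:7][C@H:1]2C(=O)OC(=O)[C@@H:8]12`. Two bonds have to be made, C7-C1 and C9-C8. No bond has to break outright. C9 carries the methylsulfonyl group, and C7 is the methylene end of the chain C9, C3, C5, C7. C1 and C8 are the two alkene carbons in the five-membered ring of `O=C1C=CC(=O)O1`. Each of them holds a carbonyl carbon, and one ring oxygen links those two carbonyl carbons.

Now I follow the other bonds. C5-C3 rises to a double bond. C7-C5 drops to a single bond. C3-C9 drops to a single bond. C1-C8 drops to a single bond. C7 ends up joined to C1 and C9 to C8, so a six-membered ring closes on the five-membered one.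

As drawn, from left to right, this step is a Diels-Alder reaction.

One saddle point lies between these two ends, and it is endo, with its reacting atoms in a ring of six. What number do I attach to it? How high does it stand above the two separated molecules? How far does that number move when I keep the geometries and swap the level? What does a continuum medium do to it? Where does the step end up?

I commit to one convention before I quote anything. What follows is electronic energy at ωB97M-V/def2-TZVP on geometries from B3LYP-D3(BJ)/def2-SVP in the gas phase wherever nothing else is named, with each barrier counted from the separated molecules. The saddle point has a barrier in electronic energy above the separated molecules at ωB97M-V/def2-TZVP//B3LYP-D3(BJ)/def2-SVP in the gas phase that comes to 14.8 kcal/mol.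

Next I hold the structures fixed and swap the level. With the saddle point and the minima on both sides kept as optimised at B3LYP-D3(BJ)/def2-SVP, the barrier in electronic energy above the separated molecules in the gas phase comes to 5.3 kcal/mol at B3LYP-D3(BJ)/def2-SVP, 6.4 kcal/mol at B3LYP-D3(BJ)/6-31G(d), 11.2 kcal/mol at M06-2X/6-311+G(d,p), 10.6 kcal/mol at ωB97X-D/def2-SVP and 14.8 kcal/mol at ωB97M-V/def2-TZVP.

I now take the shifts one at a time. Set against B3LYP-D3(BJ)/def2-SVP, B3LYP-D3(BJ)/6-31G(d)//B3LYP-D3(BJ)/def2-SVP raises the barrier, counted from the separated molecules, by 1.1 kcal/mol, both in electronic energy in the gas phase. I move to the next one. Set against B3LYP-D3(BJ)/def2-SVP, M06-2X/6-311+G(d,p)//B3LYP-D3(BJ)/def2-SVP raises the barrier, counted from the separated molecules, by 5.9 kcal/mol, both in electronic energy in the gas phase. One more remains. Set against B3LYP-D3(BJ)/def2-SVP, ωB97X-D/def2-SVP//B3LYP-D3(BJ)/def2-SVP raises the barrier, counted from the separated molecules, by 5.3 kcal/mol, both in electronic energy in the gas phase.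

Now the medium. I start with acetonitrile. Going from the gas phase to a conductor-like polarizable continuum model of acetonitrile at B3LYP-D3(BJ)/def2-SVP, in electronic energy, raises the barrier, counted from the separated molecules, by 1.4 kcal/mol. The second model of that solvent comes next. Going from the gas phase to the SMD (solvation model based on density) continuum model of acetonitrile at B3LYP-D3(BJ)/def2-SVP, in electronic energy, moves the barrier, counted from the separated molecules, by 0.6 kcal/mol, which counts as about the same. Then I turn to toluene, again with two models. Going from the gas phase to a conductor-like polarizable continuum model of toluene at B3LYP-D3(BJ)/def2-SVP, in electronic energy, moves the barrier, counted from the separated molecules, by 0.7 kcal/mol, which counts as about the same. I write down the other one as well. Going from the gas phase to the SMD (solvation model based on density) continuum model of toluene at B3LYP-D3(BJ)/def2-SVP, in electronic energy, raises the barrier, counted from the separated molecules, by 1.1 kcal/mol.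

That leaves the other end of the path. Where does the step lead? The step shows a reaction energy of -37.5 kcal/mol in electronic energy between the minima at the two ends of the path at B3LYP-D3(BJ)/def2-SVP in the gas phase. The step carries a reaction energy of -39.8 kcal/mol in electronic energy between the minima at the two ends of the path at ωB97M-V/def2-TZVP//B3LYP-D3(BJ)/def2-SVP in the gas phase.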